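Two bonds have to break in `COC(=O)C[C@@:7]1([Br:3])[N:1]=[N:6]1>>COC(=O)C[C:7][Br:3].[N:1]#[N:6]`: C7-N1 and C7-N6. As drawn, from left to right, this step is a loss of dinitrogen from a diazirine to a carbene. N1-N6 stays, drawn double in the reactant and triple in the free dinitrogen. The reactant holds a three-membered ring. C7 is its carbon corner, and it carries the bromine atom and a methylene group that leads to the ester group.

The drawing leaves the opening of the ring undecided. What has to be known is how stretched each bond is at the transition state, and whether the two carbon-nitrogen bonds open by equal measure. The starting ring has C7-N1 measuring 1.45 Å at the reactant end of the path and C7-N6 measuring 1.45 Å. The optimised transition state, with a single imaginary frequency of 502i cm-1, has lengths of 1.76 Å for C7-N1 and 2.07 Å for C7-N6 at the transition state.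

A length says nothing directly about bonding. Bond orders are Wiberg bond orders in the IAO basis and charges are IAO charges, at B3LYP-D3(BJ)/def2-SVP. In those terms the transition state has a bond order of 0.63 for C7-N1 at the transition state and a bond order of 0.50 for C7-N6. How much of the change does that amount to? C7-N1 has covered 35% of the way to its product bond order, and C7-N6 has covered 48% of the way to its product bond order. On average the two breaking bonds stand at 42% of their change in bond order, with a synchronicity of 0.85 at the transition state. Where does this place the structure between reactant and product? This is a central transition state.

And the bonds drawn as staying, N1-N6 and C7-Br3? There the calculation has a bond order of 2.41 for N1-N6 at the transition state and a bond order of 1.12 for C7-Br3. Does C7 keep its charge on the way to the transition state? The calculation places a charge of 0.11 e on C7 at the reactant end of the path beside a charge of -0.10 e on C7 at the transition state. How many stages does the path have? The path has a single stage.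

Only now the height. Barriers are counted from the reactant at its lowest located minimum; unless something else is named they are given in electronic energy, in the gas phase, at ωB97M-V/def2-TZVP//B3LYP-D3(BJ)/def2-SVP. How high does the step climb? The calculation gives a 35.4 kcal/mol barrier above the reactant at its lowest located minimum, in electronic energy at ωB97M-V/def2-TZVP//B3LYP-D3(BJ)/def2-SVP in the gas phase. Does a continuum of acetonitrile change that figure? The barrier, counted from the reactant at its lowest located minimum, moves by 0.9 kcal/mol, which counts as about the same, on the way from the gas phase into the SMD (solvation model based on density) continuum model of acetonitrile, at B3LYP-D3(BJ)/def2-SVP, in electronic energy. Where does the step end? It ends with a reaction energy between the separate, relaxed molecules of the two sides, in electronic energy at ωB97M-V/def2-TZVP//B3LYP-D3(BJ)/def2-SVP in the gas phase that comes to 9.7 kcal/mol.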